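Notes on the azide and the alkyne, for later. At the reactant end of the path no bond has started to change: there are two separate molecules, `CS(=O)(=O)[N:7]=[N+:1]=[N-:5]` and `COCC[C:4]#[CH:3]`. Drawn in full, the step is `CS(=O)(=O)[N:7]=[N+:1]=[N-:5].COCC[C:4]#[CH:3]>>COCC[c:4]1[n:5][n:1][n:7](S(C)(=O)=O)[cH:3]1`. The step drawn here, read from left to right, is a 1,3-dipolar cycloaddition of an azide to an alkyne.

Reading the labels on the left side: N7 is the azide nitrogen that carries the methylsulfonyl group, N1 is the middle nitrogen, and N5 is the outer nitrogen. N1 is formally positive and N5 formally negative. In the alkyne, C3 is the terminal carbon with its hydrogen, and C4 carries the methoxyethyl chain. Two bonds form in this step, N7-C3 and N5-C4. The sulfonyl group therefore stays on a ring nitrogen bonded to C3, and the chain stays on C4, which is bonded to N5. The product as drawn holds a five-membered ring. C3-C4 is drawn as a triple bond at this end, and N1-N5 as a double bond.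

What I want from the path is a place for the transition state and an account of how the two new bonds move relative to each other. Conventions for everything below: unless something else is named, an energy here is an electronic energy at B3LYP-D3(BJ)/def2-SVP in the gas phase and a barrier is counted from the complex of the two partners. Also, bond orders are Wiberg bond orders in the IAO basis and charges are IAO charges.

Where does the transition state lie? The transition state is reached at 29% of the stretch of the path in which the bonds change. The atoms to look at there are N7, C3, N5 and C4. In the calculation, at 29% of the stretch of the path in which the bonds change, the electronic energy at B3LYP-D3(BJ)/def2-SVP in the gas phase is 22.9 kcal/mol above the complex of the two partners, with N7-C3 at 2.14 Å (bond order 0.30), N5-C4 at 2.22 Å (0.29).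

How high is the barrier? The calculation gives a 22.9 kcal/mol barrier at B3LYP-D3(BJ)/def2-SVP in the gas phase, in electronic energy, above the complex of the two partners. Right beside it stands a 26.7 kcal/mol barrier at ωB97M-V/def2-TZVP//B3LYP-D3(BJ)/def2-SVP in the gas phase, in electronic energy, above the complex of the two partners.

How far have the two forming bonds come at the transition state? At the transition state the two forming bonds stand, on average, at 23% of their change in bond order; under 40% counts as early and over 60% as late, so it is early; the per cent of the stretch measures something else, the place on the way.

Which of the two is further along at that point? N7-C3 and N5-C4 are about equally far along at the transition state.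

And over the whole stretch, do N7-C3 and N5-C4 change together or one after the other? Along the path N7-C3 and N5-C4 change together. The path runs in one stage.

Next stop on the path: the same atoms, N7, C3, N5 and C4, now on the product side. At 98% of the stretch of the path in which the bonds change, the electronic energy at B3LYP-D3(BJ)/def2-SVP in the gas phase is 46.2 kcal/mol below the complex of the two partners, with N7-C3 at 1.41 Å (bond order 1.17), N5-C4 at 1.40 Å (1.22). The path goes on beyond the point at 98% of that stretch: the energy there is still 13.5 kcal/mol above the minimum at the product end of the path. For the whole step the calculation has a -59.7 kcal/mol reaction energy at B3LYP-D3(BJ)/def2-SVP in the gas phase, in electronic energy, between the minima at the two ends of the path.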